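Reading off `CO[C@@]1(C)C[C@@H:2]2[CH:8]=[N:4][C@@:3]1(C)[N:9]=[N:5]2`: C3 carries a methyl group, and its carbon neighbour has no hydrogen and holds a methoxy group and a second methyl group. C2 carries one hydrogen, and its neighbour is a methylene carbon, which links C2 to that methoxy-bearing carbon. C8 carries one hydrogen as well. Keep that substitution in mind: one end is fully substituted, the other is not.

The molecule is bicyclic, with C2 and C3 as its two bridgeheads. Three two-atom bridges join them. One is N5 and N9, joined by a nitrogen-nitrogen double bond. One is C8 and N4, joined by a carbon-nitrogen double bond. The third is the methylene carbon plus the methoxy-bearing carbon. Any two bridges and the bridgeheads make a six-membered ring.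

Now the change. C3-N9 breaks and N5-C2 breaks, which cuts out the whole nitrogen bridge. N9-N5 rises to a triple bond, and the two nitrogens leave as `N#N`. In the remaining ring, C3-N4 rises to a double bond, C8-N4 drops to a single bond and C2-C8 rises to a double bond.

The other product is `CO[C@@]1(C)C[CH:2]=[CH:8][N:4]=[C:3]1C`, a six-membered ring of one nitrogen and five carbons. Going round it: C3, N4, C8, C2, the methylene carbon, the methoxy-bearing carbon, and back to C3. No group changes its atom. The methyl group stays on C3, which is now double-bonded to N4. The methoxy group and the second methyl group stay together on their carbon, next to C3. C2 and C8 keep one hydrogen each, and the methylene carbon stays bonded to C2.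

40 reactions that we have computed ourselves make up a card of this reaction's class: each, as drawn, a retro-Diels-Alder loss of dinitrogen from the bicyclic adduct of an azine and an alkene, each with a path that joins its two ends; all of them start from the adduct of a 1,2,4-triazine and a 1,1-disubstituted alkene; the card was counted without this reaction, of which the same holds. A barrier counts from the minimum at the reactant end of the path; all energies are electronic, at ωB97M-V/def2-TZVP//B3LYP-D3(BJ)/def2-SVP in the gas phase. The card's barriers have a median of 10.2 kcal/mol, which is the card's estimate for this reaction; eight of ten lie between 9.3 kcal/mol and 11.2 kcal/mol. How far such an estimate carries, the members show: left out in turn and given the median of the others, they are missed by 0.7 kcal/mol on the mean; for 100% of them the estimate lies within two kcal/mol. Calculated, this reaction's barrier is 9.5 kcal/mol. This barrier lies inside the span in which eight of ten of the card's barriers lie. At 0.7 kcal/mol too high, the estimate's miss is about as large as the card's mean error of 0.7 kcal/mol. At the saddle point, C3-N9: between 1.80 Å and 1.87 Å in eight of ten of the card's reactions, 1.82 Å in their median, which is the estimate, 1.79 Å in the calculation, 0.03 Å apart; N5-C2: between 1.77 Å and 1.84 Å in eight of ten of the card's reactions, 1.82 Å in their median, which is the estimate, 1.84 Å in the calculation, 0.02 Å apart. As judged by how far its bonds have changed, the saddle point is early.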